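Two bonds have to be made in `O=c1o[cH:4][cH:1][cH:8][cH:5]1.O=C/[CH:6]=[CH:2]/Cl>>O=C[C@H:6]1[C@H:4]2OC(=O)[C@H:5]([CH:8]=[CH:1]2)[C@@H:2]1Cl`: C5-C2 and C4-C6. The step drawn here, read from left to right, is a Diels-Alder reaction of a 2-pyrone with an alkene. In the six-membered ring of `O=c1[cH:5][cH:8][cH:1][cH:4]o1`, C4 carries the ring oxygen, C5 carries the ring carbonyl carbon, and C1 and C8 lie between them; in `O=C/[CH:6]=[CH:2]/Cl`, C2 bears the chlorine and C6 the aldehyde group. Nothing in the drawing breaks outright. What changes besides the two new bonds is the place of the double bonds: C1-C4 and C5-C8 each drop to a single bond, C8-C1 rises to a double bond, and C2-C6 drops to a single bond. The bridge of ring oxygen and carbonyl carbon then spans C4 and C5 in the product, across a new six-membered carbon ring made of C4, C1, C8, C5, C2 and C6.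

The saddle point of this step and the minima on both sides were optimised at B3LYP-D3(BJ)/def2-SVP, and the transition state is s-trans, with the oxygen of the non-reacting carbonyl group on C6 on the side of its bond to C6 away from the double bond C2-C6. Every other level in this account is a single point on those structures. Two questions stay open. How high does the saddle point stand above the separated molecules, and how far does that figure differ from level to level? And how much energy separates the two sides of the reaction at each level?

To take the energies in turn: what follows is electronic energy at B3LYP-D3(BJ)/def2-SVP in the gas phase, with each barrier counted from the separated molecules, wherever nothing else is named. The calculation gives a barrier of 17.4 kcal/mol at B3LYP-D3(BJ)/def2-SVP in the gas phase, in electronic energy, above the separated molecules. A single point on those structures comes to a barrier of 18.3 kcal/mol at M06-2X/6-311+G(d,p)//B3LYP-D3(BJ)/def2-SVP in the gas phase, in electronic energy, above the separated molecules. The second single point comes to a barrier of 22.3 kcal/mol at ωB97X-D/6-311+G(d,p)//B3LYP-D3(BJ)/def2-SVP in the gas phase, in electronic energy, above the separated molecules.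

Now the reaction energies. For the two sides of the step, the optimised structures yield a reaction energy of -22.3 kcal/mol at B3LYP-D3(BJ)/def2-SVP in the gas phase, in electronic energy, between the separate, relaxed molecules of the two sides. The first single point brings a reaction energy of -27.1 kcal/mol at M06-2X/6-311+G(d,p)//B3LYP-D3(BJ)/def2-SVP in the gas phase, in electronic energy, between the separate, relaxed molecules of the two sides. The second brings a reaction energy of -26.0 kcal/mol at ωB97X-D/6-311+G(d,p)//B3LYP-D3(BJ)/def2-SVP in the gas phase, in electronic energy, between the separate, relaxed molecules of the two sides.

Now the shifts against the level of the geometry, in the same sequence. Going from B3LYP-D3(BJ)/def2-SVP to M06-2X/6-311+G(d,p)//B3LYP-D3(BJ)/def2-SVP, in electronic energy in the gas phase, moves the barrier, counted from the separated molecules, by 0.9 kcal/mol: the two values count as about the same. For the second single point, going from B3LYP-D3(BJ)/def2-SVP to ωB97X-D/6-311+G(d,p)//B3LYP-D3(BJ)/def2-SVP, in electronic energy in the gas phase, raises the barrier, counted from the separated molecules, by 4.9 kcal/mol.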